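Let us start with the groups, which you can read straight off the structures as drawn: `COC(=O)[C:6](/[CH:2]=[CH:5]/C(=O)N(C)C)=[N+:3]=[N-:9]>>COC(=O)[C:6]1=[CH:2][C@H:5](C(=O)N(C)C)[N:9]=[N:3]1`. As drawn, from left to right, this step is a 1,5-electrocyclisation of a vinyldiazo compound to a 3H-pyrazole. What sits on the reacting atoms? C6 carries a methyl ester group, and it also carries the diazo group, whose inner nitrogen N3 has the formal plus charge and whose terminal nitrogen N9 has the formal minus charge. The remaining bond from C6 goes to C2, an alkene carbon with one hydrogen. C2 is joined by a double bond to C5, which also has one hydrogen and carries the dimethylamide group through that group's carbonyl carbon. So you have an open chain of five atoms, N9, N3, C6, C2 and C5, with N9 at one end and C5 at the other.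

Which bond is new? C5-N9 forms, and it closes that chain into a ring of five atoms. What becomes of the double bond between the two alkene carbons? C5-C2 drops to a single bond. C2-C6 rises to a double bond, so the carbon-carbon double bond of the ring lies between C2 and C6. And the two nitrogens? C6-N3 drops to a single bond, N3-N9 is drawn as a double bond on both sides of the arrow, and the formal charges of the diazo group are gone from the drawing of the product. C5 is now a stereocentre, bearing its hydrogen, the dimethylamide group, C2 and N9, and the ester group stays on C6, which the ring holds between C2 and N3.

B3LYP-D3(BJ)/def2-SVP, gas phase, for energies, geometries and harmonic frequencies alike; in this class one molecule passes through the saddle point, and both barriers count from the reactant at its lowest located minimum. Added here is the change in zero-point energy, the energy that a molecule's vibrations keep even at absolute zero. 28.1 kcal/mol in electronic energy, 27.1 kcal/mol with zero-point energy: a correction of -1.0 kcal/mol. 57 reactions counted for the class: a median correction of -1.0 kcal/mol, four in five between -1.2 kcal/mol and -0.8 kcal/mol. What to try on a further reaction of the class: take off 1.0 kcal/mol, allow a margin of 0.2 kcal/mol; at least four cases in five stayed inside that. Here: 27.1 kcal/mol with the median correction, 27.1 kcal/mol by the calculation: 0.0 kcal/mol apart, inside the margin.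

How often such an estimate holds was counted on some computed cases of the class; for further cases it may hold less often.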